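Look at the two molecules before anything else. The diene `C/[CH:5]=[CH:1]/[CH:7]=[CH:2]/C` is a chain of four reacting carbons, C5, C1, C7 and C2, and each end, C5 and C2, bears a methyl group. The partner `C=C[CH:4]=[O:6]` offers its carbonyl group, C4 and O6, and C4 carries a vinyl group. What has to happen? C5-C4 forms and C2-O6 forms, and the product `C=C[C@H:4]1[O:6][C@@H:2](C)[CH:7]=[CH:1][C@H:5]1C` is a six-membered ring with one oxygen in it. Inside the old diene, C5-C1 drops to a single bond, C7-C2 drops to a single bond, and C1-C7 rises to a double bond. At the transition state the reacting atoms form a ring of six atoms, and the path is the endo one.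

How high would you put the climb from the drawings alone? The forecaster reasoned that a carbonyl group should be a reluctant partner for a diene with only alkyl groups. It thought the carbon-oxygen double bond strong and the orbital match poor. The methyl groups at the two ends were expected to slow the approach, while the vinyl group on the carbonyl carbon was expected to help. On the energy of reaction, the forecaster argued that giving up the carbonyl double bond and its conjugation with the vinyl group should weaken the usual release of a cycloaddition.

Now you need a convention: the level is ωB97M-V/def2-TZVP//B3LYP-D3(BJ)/def2-SVP in the gas phase and the energies are given in electronic energy, unless something else is named; a barrier is counted from the separated molecules. For this saddle point the calculation finds a barrier of 24.1 kcal/mol in electronic energy above the separated molecules at ωB97M-V/def2-TZVP//B3LYP-D3(BJ)/def2-SVP in the gas phase. The blind forecast of 28.0 kcal/mol for the barrier in electronic energy above the separated molecules at ωB97M-V/def2-TZVP//B3LYP-D3(BJ)/def2-SVP in the gas phase came out 3.9 kcal/mol too high. The product side comes with a reaction energy of -24.3 kcal/mol in electronic energy between the separate, relaxed molecules of the two sides at ωB97M-V/def2-TZVP//B3LYP-D3(BJ)/def2-SVP in the gas phase. On that quantity, the blind forecast of -14.0 kcal/mol for the reaction energy in electronic energy between the separate, relaxed molecules of the two sides at ωB97M-V/def2-TZVP//B3LYP-D3(BJ)/def2-SVP in the gas phase came out 10.3 kcal/mol too high.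

Is that the only barrier you can quote? No. Zero-point energy is the vibrational energy that a molecule keeps even in its lowest state. With it included you get a barrier of 26.0 kcal/mol in electronic energy with zero-point energy above the separated molecules at ωB97M-V/def2-TZVP//B3LYP-D3(BJ)/def2-SVP in the gas phase. The enthalpy version is a barrier of 25.0 kcal/mol in enthalpy above the separated molecules at ωB97M-V/def2-TZVP//B3LYP-D3(BJ)/def2-SVP in the gas phase. Next comes a barrier of 38.7 kcal/mol in free energy (harmonic, 1 atm) above the separated molecules at ωB97M-V/def2-TZVP//B3LYP-D3(BJ)/def2-SVP in the gas phase. Treat the low modes differently and you read a barrier of 39.1 kcal/mol in free energy (low modes after Grimme, 1 atm) above the separated molecules at ωB97M-V/def2-TZVP//B3LYP-D3(BJ)/def2-SVP in the gas phase. Change the standard state and you have a barrier of 37.2 kcal/mol in free energy (low modes after Grimme, 1 M) above the separated molecules at ωB97M-V/def2-TZVP//B3LYP-D3(BJ)/def2-SVP in the gas phase.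

What do other levels say of the same geometries? Side by side, keeping the structures of the saddle point and of the minima on both sides as B3LYP-D3(BJ)/def2-SVP gave them, the barrier in electronic energy above the separated molecules in the gas phase is 19.3 kcal/mol at B3LYP-D3(BJ)/def2-SVP, 19.3 kcal/mol at B3LYP-D3(BJ)/6-31G(d), 23.1 kcal/mol at B3LYP-D3(BJ)/def2-TZVP, 20.8 kcal/mol at M06-2X/6-31G(d) and 24.1 kcal/mol at ωB97M-V/def2-TZVP. Against the geometry's own level, going from B3LYP-D3(BJ)/def2-SVP to B3LYP-D3(BJ)/def2-TZVP//B3LYP-D3(BJ)/def2-SVP, in electronic energy in the gas phase, raises the barrier, counted from the separated molecules, by 3.8 kcal/mol. Likewise, going from B3LYP-D3(BJ)/def2-SVP to M06-2X/6-31G(d)//B3LYP-D3(BJ)/def2-SVP, in electronic energy in the gas phase, raises the barrier, counted from the separated molecules, by 1.5 kcal/mol.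

Last, the medium. For toluene, going from the gas phase to the SMD (solvation model based on density) continuum model of toluene at B3LYP-D3(BJ)/def2-SVP, in electronic energy, raises the barrier, counted from the separated molecules, by 1.6 kcal/mol. For acetonitrile, going from the gas phase to the SMD (solvation model based on density) continuum model of acetonitrile at B3LYP-D3(BJ)/def2-SVP, in electronic energy, raises the barrier, counted from the separated molecules, by 1.8 kcal/mol.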